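The step is drawn as `c1coc([CH2:8][OH:9])n1.FC[CH:7]=[O:1]>>c1coc([CH:8]=[O:9])n1.FC[CH2:7][OH:1]`. On the left, C8 bears the hydroxyl group with O9 and H9, also bears H8, and is bonded directly to the ring carbon between the oxygen and the nitrogen of a five-membered ring. C7 is the aldehyde carbon of the second molecule; it carries a fluoromethyl group and is double-bonded to O1. Reading across the arrow, H8 leaves C8 for C7, and H9 leaves O9 for O1. So H8-C7 and H9-O1 form, H8-C8 and O9-H9 break, C8-O9 rises to a double bond and C7-O1 drops to a single bond. The ring and the fluoromethyl group stand unchanged on the right.

The step drawn here, read from left to right, is an uncatalysed transfer of two hydrogens from an alcohol to a carbonyl group.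

The saddle point and the minima on both sides were optimised at B3LYP-D3(BJ)/def2-SVP; every other level named below is a single point on those geometries. How high does this saddle point lie above the two molecules? What energy separates the two sides of the step? And how far does each number differ from level to level, with the geometries left as they are?

Unless something else is named, barriers are counted from the separated molecules and given in electronic energy, in the gas phase, at B3LYP-D3(BJ)/def2-SVP. The calculation gives an 18.3 kcal/mol barrier above the separated molecules, in electronic energy at B3LYP-D3(BJ)/def2-SVP in the gas phase. For the two sides it has a reaction energy of -3.4 kcal/mol between the separate, relaxed molecules of the two sides, in electronic energy at B3LYP-D3(BJ)/def2-SVP in the gas phase.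

The next level keeps the same functional and the same basis set. The saddle point now comes with a 23.6 kcal/mol barrier above the separated molecules, in electronic energy at B3LYP/def2-SVP//B3LYP-D3(BJ)/def2-SVP in the gas phase. The two sides are separated by a reaction energy of -3.6 kcal/mol between the separate, relaxed molecules of the two sides, in electronic energy at B3LYP/def2-SVP//B3LYP-D3(BJ)/def2-SVP in the gas phase. At B3LYP-D3(BJ)/def2-SVP, in electronic energy, the D3(BJ) dispersion term lowers the barrier, counted from the separated molecules, by 5.3 kcal/mol.

With the basis set unchanged, the next level exchanges the functional. Here the saddle point comes with a 17.1 kcal/mol barrier above the separated molecules, in electronic energy at PBE0-D3(BJ)/def2-SVP//B3LYP-D3(BJ)/def2-SVP in the gas phase. Between the two sides stands a reaction energy of -2.5 kcal/mol between the separate, relaxed molecules of the two sides, in electronic energy at PBE0-D3(BJ)/def2-SVP//B3LYP-D3(BJ)/def2-SVP in the gas phase. In electronic energy in the gas phase, the change from B3LYP-D3(BJ)/def2-SVP to PBE0-D3(BJ)/def2-SVP//B3LYP-D3(BJ)/def2-SVP lowers the barrier, counted from the separated molecules, by 1.2 kcal/mol.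

The basis set is the next thing to change, with the functional of the optimisation. The calculation now has a 24.7 kcal/mol barrier above the separated molecules, in electronic energy at B3LYP-D3(BJ)/def2-TZVP//B3LYP-D3(BJ)/def2-SVP in the gas phase. For the two sides there is a reaction energy of -3.2 kcal/mol between the separate, relaxed molecules of the two sides, in electronic energy at B3LYP-D3(BJ)/def2-TZVP//B3LYP-D3(BJ)/def2-SVP in the gas phase. In electronic energy in the gas phase, the change from B3LYP-D3(BJ)/def2-SVP to B3LYP-D3(BJ)/def2-TZVP//B3LYP-D3(BJ)/def2-SVP raises the barrier, counted from the separated molecules, by 6.4 kcal/mol.

The remaining level shares that basis set and has a functional of its own. Its saddle point comes with a 28.3 kcal/mol barrier above the separated molecules, in electronic energy at M06-2X/def2-TZVP//B3LYP-D3(BJ)/def2-SVP in the gas phase. Between the two sides it places a reaction energy of -1.5 kcal/mol between the separate, relaxed molecules of the two sides, in electronic energy at M06-2X/def2-TZVP//B3LYP-D3(BJ)/def2-SVP in the gas phase. In electronic energy in the gas phase, the change from B3LYP-D3(BJ)/def2-SVP to M06-2X/def2-TZVP//B3LYP-D3(BJ)/def2-SVP raises the barrier, counted from the separated molecules, by 10.0 kcal/mol.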